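`COC(=O)[N:5]=[S@:9](C)[CH2:4][CH:7]=[CH2:1]`

C1-N5 has to form and C4-S9 has to break. The drawing demands both, and the whole step is `COC(=O)[N:5]=[S@:9](C)[CH2:4][CH:7]=[CH2:1]>>COC(=O)[N:5]([CH2:1][CH:7]=[CH2:4])[S:9]C`. On the left N5 is doubly bonded to S9 and carries the ester group, while S9 holds a methyl group and the allyl chain through C4. That chain runs from C4 through C7 to C1, with its double bond at the terminal end, between C7 and C1. On the right N5 holds C1, and S9 keeps its methyl group and its link to N5. The allyl chain has thus changed both the atom it hangs on and the end by which it hangs. C1-C7 and N5-S9 each drop to a single bond, and C7-C4 rises to a double bond. The step drawn here, read from left to right, is a [2,3] rearrangement of an allyl sulfilimine to an N-allyl sulfenamide.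

Three things are open. How high is the saddle point between these two structures? How much does that height depend on the kind of energy quoted? And where does the step end, counted from its start?

The height comes first. What follows is electronic energy at ωB97M-V/def2-TZVP on geometries from B3LYP-D3(BJ)/def2-SVP in the gas phase wherever nothing else is named, with each barrier counted from the reactant at its lowest located minimum. The saddle point carries a barrier of 21.6 kcal/mol in electronic energy above the reactant at its lowest located minimum at ωB97M-V/def2-TZVP//B3LYP-D3(BJ)/def2-SVP in the gas phase.

What happens once the vibrations of the molecule enter? Zero-point energy is the next kind, and with it the step carries a barrier of 20.8 kcal/mol in electronic energy with zero-point energy above the reactant at its lowest located minimum at ωB97M-V/def2-TZVP//B3LYP-D3(BJ)/def2-SVP in the gas phase. Going from electronic energy to electronic energy with zero-point energy at B3LYP-D3(BJ)/def2-SVP in the gas phase moves the barrier, counted from the reactant at its lowest located minimum, by 0.8 kcal/mol, which counts as about the same.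

What does enthalpy make of the same saddle point? The calculation finds a barrier of 20.4 kcal/mol in enthalpy above the reactant at its lowest located minimum at ωB97M-V/def2-TZVP//B3LYP-D3(BJ)/def2-SVP in the gas phase. Going from electronic energy to enthalpy at B3LYP-D3(BJ)/def2-SVP in the gas phase lowers the barrier, counted from the reactant at its lowest located minimum, by 1.2 kcal/mol.

And free energy, with every vibration treated as harmonic? Here the step carries a barrier of 21.6 kcal/mol in free energy (harmonic, 1 atm) above the reactant at its lowest located minimum at ωB97M-V/def2-TZVP//B3LYP-D3(BJ)/def2-SVP in the gas phase. Going from electronic energy to free energy (harmonic, 1 atm) at B3LYP-D3(BJ)/def2-SVP in the gas phase moves the barrier, counted from the reactant at its lowest located minimum, by 0.0 kcal/mol, which counts as about the same.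

How much hangs on the soft vibrations? The treatment of low modes after Grimme gives each vibration an entropy between that of a harmonic oscillator and that of a free rotor, closer to the rotor the softer the vibration, while zero-point energy and enthalpy stay harmonic. With that treatment the step shows a barrier of 21.4 kcal/mol in free energy (low modes after Grimme, 1 atm) above the reactant at its lowest located minimum at ωB97M-V/def2-TZVP//B3LYP-D3(BJ)/def2-SVP in the gas phase. Going from electronic energy to free energy (low modes after Grimme, 1 atm) at B3LYP-D3(BJ)/def2-SVP in the gas phase moves the barrier, counted from the reactant at its lowest located minimum, by 0.2 kcal/mol, which counts as about the same.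

What does the standard state do? With the other standard state, the harmonic treatment yields a barrier of 21.6 kcal/mol in free energy (harmonic, 1 M) above the reactant at its lowest located minimum at ωB97M-V/def2-TZVP//B3LYP-D3(BJ)/def2-SVP in the gas phase. The treatment after Grimme yields a barrier of 21.4 kcal/mol in free energy (low modes after Grimme, 1 M) above the reactant at its lowest located minimum at ωB97M-V/def2-TZVP//B3LYP-D3(BJ)/def2-SVP in the gas phase.

Where does the step end? The path closes with a reaction energy in electronic energy between the minima at the two ends of the path at B3LYP-D3(BJ)/def2-SVP in the gas phase that comes to -30.5 kcal/mol. The step also has a reaction energy in electronic energy between the minima at the two ends of the path at ωB97M-V/def2-TZVP//B3LYP-D3(BJ)/def2-SVP in the gas phase that comes to -23.1 kcal/mol.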